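`C[CH:5](C)O.C=[CH:7][NH:2]N`

Four atoms, C5, H5, N2 and C7, make up the ring at the saddle point of this step: `C[CH:5](C)O.C=[CH:7][NH:2]N>>C=[CH:7][C:5](C)(C)O.N[NH2:2]`. In this step, as in every member of its class, a carbon-carbon bond forms, a hydrogen-nitrogen bond forms, a carbon-hydrogen bond breaks and a carbon-nitrogen bond breaks; the members are steps that start from two molecules, all from a public data set and recomputed here. The sorting looks at the changing bonds and at which of them share an atom, at nothing beyond in the molecules; the members hold up to 10 non-hydrogen atoms.

Two molecules enter. `C[CH:5](C)O` is isopropyl alcohol, whose central carbon C5 bears a hydroxyl group, two methyl groups and the hydrogen H5. `C=[CH:7][NH:2]N` is vinylhydrazine: C7, the inner carbon of its vinyl group, bears one hydrogen, a double bond to a methylene end and a single bond to N2, and N2 in turn bears one hydrogen and an amino group. Around the ring the atoms run C5, H5, N2, C7, and each of the four edges of that ring is a changing bond. Of these edges, two are present in the reactants: the C5-H5 bond of the alcohol breaks, and the N2-C7 bond of vinylhydrazine breaks. The C5-C7 bond forms, and C5 becomes a quaternary carbon carrying the vinyl group along with its hydroxyl and two methyl groups, in the tertiary alcohol `C=[CH:7][C:5](C)(C)O`. The H5-N2 bond forms, and N2, now with two hydrogens, belongs to hydrazine, `NN`.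

One level throughout, B3LYP-D3(BJ)/def2-SVP, geometries and harmonic frequencies included; 298.15 K, ideal gases at 1 atm each; in this class two molecules meet at the saddle point; each barrier is taken from the separated molecules. To the electronic barrier are added the changes in zero-point energy and thermal enthalpy and the entropy term, which is minus the temperature times the change in entropy. This step's barrier is 75.8 kcal/mol in electronic energy and 86.1 kcal/mol in free energy: a correction of +10.3 kcal/mol. Taken alone the entropy term amounts to +11.9 kcal/mol; joining two freely moving molecules into one unit at the saddle point trades translation and rotation for vibration. Over 130 counted steps of the class: a median correction of +9.7 kcal/mol, +8.3 kcal/mol to +11.2 kcal/mol for four in five; this step's correction lies inside that range. The rule to carry over: electronic barrier plus 9.7 kcal/mol gives the barrier in free energy, within 1.5 kcal/mol for at least four in five counted steps. Here: 75.8 kcal/mol plus 9.7 kcal/mol makes 85.5 kcal/mol, against 86.1 kcal/mol computed: 0.6 kcal/mol apart, inside the margin.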